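What sits on the reacting atoms? In `CCC[C@@H:9]1[CH2:2][CH2:3][C:7]1=O` a four-membered ring joins C9, C2, C3 and C7. C7 carries the carbonyl oxygen, C9 carries a propyl group and one hydrogen, and C2 and C3 are plain methylene carbons. The ring opens across two opposite bonds: C3-C2 breaks and C9-C7 breaks. What leaves is `[CH2:2]=[CH:9]CCC`, with a double bond between C9 and C2, and `[CH2:3]=[C:7]=O`, with a double bond between C7 and C3. What has to be known is which bond goes when, where the top of the path lies and how high it is.

Which of the two bonds should give way first? The forecaster reasoned that stretching C9-C7 would put partial radical or carbanion-like character on the secondary carbon C9 and on the acyl carbon C7. Both should be stabilised, C7 by the adjacent oxygen. Stretching C3-C2 should instead put that character on two primary methylene carbons. The forecaster concluded that C9-C7 would lengthen well ahead of C3-C2. It reasoned that the two bond changes would differ so much in character that the path would run in two stages. The forecaster judged that the transition state would sit roughly midway between reactant and products and be central. The forecaster reasoned that the height would be set by cleaving ring carbon-carbon bonds with no catalyst to help and that the propyl group at C9 should shave a little off.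

Two conventions come ahead of the numbers. What follows is electronic energy at B3LYP-D3(BJ)/def2-SVP in the gas phase wherever nothing else is named, with each barrier counted from the minimum at the reactant end of the path. Further, by bond order is meant the Wiberg bond order in the IAO basis, by charge the IAO charge.

What do C3-C2 and C9-C7 look like near the reactant end of the stretch in which the bonds change? 2% into the stretch of the path in which the bonds change, the electronic energy at B3LYP-D3(BJ)/def2-SVP in the gas phase stands at 19.8 kcal/mol above the minimum at the reactant end of the path; C3-C2 is 1.79 Å long (bond order 0.90), C9-C7 is 1.54 Å long (0.93).

Before asking how high the top is, one has to know where it lies on the path. The transition state lies at 53% of the stretch of the path in which the bonds change. The blind forecast that the transition state would be central holds: judged by how far the bond changes have come, the transition state is central.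

With the place fixed, the height is the next thing to pin down. The calculation gives a 53.4 kcal/mol barrier in electronic energy above the minimum at the reactant end of the path at B3LYP-D3(BJ)/def2-SVP in the gas phase. Right beside it stands a 56.9 kcal/mol barrier in electronic energy above the minimum at the reactant end of the path at ωB97M-V/def2-TZVP//B3LYP-D3(BJ)/def2-SVP in the gas phase. For the height, the blind forecast of 52.0 kcal/mol for the barrier in electronic energy above the minimum at the reactant end of the path at B3LYP-D3(BJ)/def2-SVP in the gas phase was 1.4 kcal/mol too low, which counts as a hit.

The height leaves open which bond moves when. Each ring bond has to be followed on its own. Do the two bonds change together or one after the other? C3-C2 reaches half of its change at 45% of the stretch of the path in which the bonds change, and C9-C7 reaches half of its change at 60% of that stretch. At the transition state, C9-C7 is less advanced than C3-C2. Concerning the sequence, the blind forecast that C9-C7 would change before C3-C2 along the path does not hold: along the path C9-C7 lags behind C3-C2.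

What remains of the two ring bonds near the product end of the stretch? 97% into the stretch of the path in which the bonds change, the electronic energy at B3LYP-D3(BJ)/def2-SVP in the gas phase stands at 36.0 kcal/mol above the minimum at the reactant end of the path; C3-C2 is 2.80 Å long (bond order 0.02), C9-C7 is 2.39 Å long (0.09).

One question is left: how many stages does the path have? The blind forecast that the path would run in two stages does not hold: the path has a single stage.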